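`CC(=O)[CH:2]=[N+:5]=[N-:3].C[C:9](C1CC1)=[CH2:8]`

At the saddle point of this step the reacting atoms form a ring of five, C2, N5, N3, C9 and C8, and the reaction that brings them there is drawn as `CC(=O)[CH:2]=[N+:5]=[N-:3].C[C:9](C1CC1)=[CH2:8]>>CC(=O)[C@H:2]1[N:5]=[N:3][C@@:9](C)(C2CC2)[CH2:8]1`. The diazo ketone `CC(=O)[CH:2]=[N+:5]=[N-:3]` is the left-hand molecule. An acetyl group is bonded to C2, C2 carries one hydrogen, and from C2 runs a chain of two nitrogens, with N5 next to the carbon and N3 at the end. As drawn, C2-N5 is a double bond, N5 bears a plus charge and N3 a minus charge. The alkene `[CH2:8]=[C:9](C)C1CC1` is the right-hand molecule. Its double bond joins C8, a methylene end, to C9, and C9 carries a methyl group and a cyclopropyl group. One alkene carbon has two hydrogens, then, and the other has none.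

What has to happen to get from left to right? Nothing leaves: every atom of both molecules is still there in the product, so this is a plain addition. The product shows which ends meet. C2 is bonded to C8 there, and N3 is bonded to C9. The methylene end has gone to the carbon with the acetyl group, and the carbon with the methyl and cyclopropyl groups has gone to the end nitrogen. The product is a five-membered ring, and the plus and minus charges of the left-hand molecule are gone from it. The two nitrogens are drawn with a double bond between them on both sides of the arrow. The cyclopropyl ring and the acetyl group are drawn unchanged, hanging from the new ring at C9 and C2. At the saddle point in the calculation, the acetyl carbonyl group is s-trans to the reacting C2-N5 double bond.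

Each number in a solvent rests on single points at the gas-phase geometries, in electronic energy at B3LYP-D3(BJ)/def2-SVP, and is set against the gas phase; the barrier is counted from the complex of the two partners; up to 0.5 kcal/mol counts as about the same. The calculation gives this step a barrier of 20.8 kcal/mol in the gas phase. With the conductor-like model, acetonitrile raises the barrier by 0.7 kcal/mol; toluene raises it by 0.4 kcal/mol: the second counts as about the same as in the gas phase. With SMD, acetonitrile raises the barrier by 0.1 kcal/mol; toluene raises it by 0.1 kcal/mol: both count as about the same as in the gas phase. For acetonitrile SMD leaves the barrier 0.6 kcal/mol below the conductor-like model's, the larger of the two gaps between the models. Charges are IAO charges. The labelled atoms are the diazo carbon C2, its nitrogens N5 and N3, and the alkene carbons C9 and C8; at them C2-C8 and N3-C9 form, C2-N5 drops to a single bond and C8-C9 drops to a single bond. The labelled atoms bear 0.31 e less charge, whatever its sign, at the transition state than at the reactant end of the path. Of every 100 steps computed alike whose labelled atoms bear over 0.10 e less charge, signs aside, at the transition state, acetonitrile in the conductor-like model lowers the barrier in 31, leaves it about the same in 37 and raises it in 32: this step is one of the 32 with the higher barrier; in SMD acetonitrile leaves this step's barrier about the same.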